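The ring of atoms in which the bonds change belongs to the reaction `[N-:9]=[N+:6]=[O:4].COC(=O)C1=CC(=O)[CH:7]=[CH:3]C1=O>>COC(=O)C1=CC(=O)[C@@H:7]2[N:9]=[N:6][O:4][C@@H:3]2C1=O`: at the transition state the reacting atoms N9, N6, O4, C3 and C7 form a ring of five atoms. These atoms come from two partners. Nitrous oxide, `[N-:9]=[N+:6]=[O:4]`, is an open chain of three atoms: N9 at one end with the formal negative charge, N6 in the middle with the formal positive charge, and O4 at the other end. Both N9-N6 and O4-N6 are drawn as double bonds. The second partner, `COC(=O)C1=CC(=O)[CH:7]=[CH:3]C1=O`, is a six-membered carbon ring with two ketone groups, and two ring atoms stand between these on each side. One ring double bond carries a methyl ester group. The other is C3-C7, with one hydrogen on each carbon. C3 is bonded to the ketone carbon next to the ester-bearing carbon, and C7 to the other ketone carbon. The two ends of the chain meet the two ends of C3-C7: O4 binds to C3, and N9 binds to C7. The new bonds are O4-C3 and N9-C7. O4-N6 drops to a single bond, and C3-C7 drops to a single bond. The product, `COC(=O)C1=CC(=O)[C@@H:7]2[N:9]=[N:6][O:4][C@@H:3]2C1=O`, carries no formal charges. In it, a new ring shares C3-C7 with the six-membered ring, and the path around this new ring runs from C7 through N9, N6 and O4 to C3. N9-N6 is drawn as a double bond on both sides of the arrow. The ester group, both ketone groups and the other ring double bond stand unchanged as drawn. C3 and C7 each keep their hydrogen. No structure was relaxed in a solvent: each number there rests on single points at the gas-phase geometries and is set against the gas phase; energies are electronic, at B3LYP-D3(BJ)/def2-SVP, the barrier counted from the complex of the two partners; 0.5 kcal/mol or less counts as about the same. For this step the calculation gives a barrier of 29.8 kcal/mol in the gas phase. In acetonitrile the conductor-like model raises the barrier by 0.2 kcal/mol and SMD lowers it by 0.7 kcal/mol: the first counts as about the same as in the gas phase. In toluene the conductor-like model raises the barrier by 0.1 kcal/mol and SMD lowers it by 0.3 kcal/mol: both count as about the same as in the gas phase. Acetonitrile and toluene leave the barrier about where the other does, 0.1 kcal/mol apart, both in the conductor-like model. By charge is meant the IAO charge. The labelled atoms are N9, N6 and O4 of the open chain and C3 and C7 of the ring double bond; at them O4-C3 and N9-C7 form, O4-N6 and C3-C7 drop to single bonds, and N9-N6 is drawn double throughout. The labelled atoms bear 0.29 e less charge, whatever its sign, at the transition state than at the reactant end of the path. In every 100 steps computed alike whose labelled atoms bear over 0.10 e less charge, signs aside, at the transition state, acetonitrile in the conductor-like model lowers the barrier in 31, raises it in 32 and leaves it about the same in 37: this step belongs to the 37 with about the same barrier; in SMD acetonitrile lowers this step's barrier.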